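`COC(OC)[C@@H:6]1[CH:5]=[CH:9][C:3]1=O`

A dimethoxymethyl group, one carbon bearing two methoxy groups, sits on C6 beside a single hydrogen in the reactant of `COC(OC)[C@@H:6]1[CH:5]=[CH:9][C:3]1=O>>COC(OC)/[CH:6]=[CH:5]/[CH:9]=[C:3]=O`. The ring of that reactant has four atoms: C6, C5, C9 and C3. Next to C6 in the ring stands C3, the carbonyl carbon, while C5 and C9 are the two carbons of the ring double bond, each with one hydrogen. The step drawn here, read from left to right, is an electrocyclic ring opening of a cyclobutenone to a vinylketene. Reading the two sides of the drawing against each other, C3-C6 breaks and the ring is lost. C5-C6 rises to a double bond, C9-C5 drops to a single bond, and C3-C9 rises to a double bond, so C3 ends with double bonds to both C9 and oxygen. The saddle point and the minima on both sides were optimised at B3LYP-D3(BJ)/def2-SVP, and each of the other levels named below is a single point on those geometries. How high is the barrier of this step at the geometry's own level? What does each single point give for the same saddle point? How far does each stand from the geometry's own level?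

For the energies, what follows is electronic energy at B3LYP-D3(BJ)/def2-SVP in the gas phase, with each barrier counted from the reactant at its lowest located minimum, wherever nothing else is named. For the passage out of the ring, the calculation gives a 23.9 kcal/mol barrier at B3LYP-D3(BJ)/def2-SVP in the gas phase, in electronic energy, above the reactant at its lowest located minimum. The single points begin with a 23.8 kcal/mol barrier at B3LYP/6-31G(d)//B3LYP-D3(BJ)/def2-SVP in the gas phase, in electronic energy, above the reactant at its lowest located minimum. Two further single points share one functional name and differ in basis set. The first of them yields a 27.6 kcal/mol barrier at M06-2X/6-31G(d)//B3LYP-D3(BJ)/def2-SVP in the gas phase, in electronic energy, above the reactant at its lowest located minimum, and the second yields a 26.0 kcal/mol barrier at M06-2X/6-311+G(d,p)//B3LYP-D3(BJ)/def2-SVP in the gas phase, in electronic energy, above the reactant at its lowest located minimum. The two levels whose names begin with omega share one basis set and differ in functional. The first of these comes to a 26.6 kcal/mol barrier at ωB97X-D/def2-TZVP//B3LYP-D3(BJ)/def2-SVP in the gas phase, in electronic energy, above the reactant at its lowest located minimum, the second to a 26.3 kcal/mol barrier at ωB97M-V/def2-TZVP//B3LYP-D3(BJ)/def2-SVP in the gas phase, in electronic energy, above the reactant at its lowest located minimum.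

What do the same levels say of the two ends of the step, the ring on one side and the open chain on the other? The geometry's own level returns a -4.3 kcal/mol reaction energy at B3LYP-D3(BJ)/def2-SVP in the gas phase, in electronic energy, between the reactant and the product, each at its lowest located minimum. The single point that opened the barriers has a -4.3 kcal/mol reaction energy at B3LYP/6-31G(d)//B3LYP-D3(BJ)/def2-SVP in the gas phase, in electronic energy, between the reactant and the product, each at its lowest located minimum. The pair sharing one functional name yields a -0.8 kcal/mol reaction energy at M06-2X/6-31G(d)//B3LYP-D3(BJ)/def2-SVP in the gas phase, in electronic energy, between the reactant and the product, each at its lowest located minimum, and then a -3.5 kcal/mol reaction energy at M06-2X/6-311+G(d,p)//B3LYP-D3(BJ)/def2-SVP in the gas phase, in electronic energy, between the reactant and the product, each at its lowest located minimum. The omega pair yields a -2.9 kcal/mol reaction energy at ωB97X-D/def2-TZVP//B3LYP-D3(BJ)/def2-SVP in the gas phase, in electronic energy, between the reactant and the product, each at its lowest located minimum, and then a -2.4 kcal/mol reaction energy at ωB97M-V/def2-TZVP//B3LYP-D3(BJ)/def2-SVP in the gas phase, in electronic energy, between the reactant and the product, each at its lowest located minimum.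

How far, then, does each single point stand from the barrier at the geometry's own level? Beginning as before, set against B3LYP-D3(BJ)/def2-SVP, B3LYP/6-31G(d)//B3LYP-D3(BJ)/def2-SVP moves the barrier, counted from the reactant at its lowest located minimum, by 0.1 kcal/mol: the two values count as about the same; both barriers are in electronic energy in the gas phase. For the first of the pair with one functional name, set against B3LYP-D3(BJ)/def2-SVP, M06-2X/6-31G(d)//B3LYP-D3(BJ)/def2-SVP raises the barrier, counted from the reactant at its lowest located minimum, by 3.7 kcal/mol; both barriers are in electronic energy in the gas phase. For the second of that pair, set against B3LYP-D3(BJ)/def2-SVP, M06-2X/6-311+G(d,p)//B3LYP-D3(BJ)/def2-SVP raises the barrier, counted from the reactant at its lowest located minimum, by 2.1 kcal/mol; both barriers are in electronic energy in the gas phase. For the first of the omega pair, set against B3LYP-D3(BJ)/def2-SVP, ωB97X-D/def2-TZVP//B3LYP-D3(BJ)/def2-SVP raises the barrier, counted from the reactant at its lowest located minimum, by 2.7 kcal/mol; both barriers are in electronic energy in the gas phase. For the second, set against B3LYP-D3(BJ)/def2-SVP, ωB97M-V/def2-TZVP//B3LYP-D3(BJ)/def2-SVP raises the barrier, counted from the reactant at its lowest located minimum, by 2.4 kcal/mol; both barriers are in electronic energy in the gas phase.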